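A: What does this step do to its molecule, bond by bond?

B: Begin by reading the groups off the drawing: `Fc1cc(F)cc([C:6]2=[C:9](Cl)[C:2](=[O:7])[C:5](=[O:8])[O:1]2)c1>>[O+:8]#[C-:5].Fc1cc(F)cc([C:6](=[O:1])[C:9](Cl)=[C:2]=[O:7])c1`. C6 carries a phenyl ring with two fluorine atoms, C9 carries a chlorine atom, and C2 and C5 carry the carbonyl oxygens O7 and O8. The step drawn here, read from left to right, is a loss of carbon monoxide from a furan-2,3-dione to an alpha-oxoketene.

The reactant, `[O:8]=[C:5]1[O:1][C:6](c2cc(F)cc(F)c2)=[C:9](Cl)[C:2]1=[O:7]`, is built on a five-membered ring that holds one oxygen atom. Go round that ring from O1: this oxygen is bonded to C5 and to C6, C6 is double-bonded to C9, C9 is joined to C2, and C2 is joined to C5, which closes the circuit. The two carbonyl carbons, C2 and C5, are direct neighbours.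

The product side has two separate molecules. One is carbon monoxide, `[C-:5]#[O+:8]`, made of C5 and O8 alone, with a formal positive charge on O8 and a formal negative charge on C5. The other is the alpha-oxoketene `[O:7]=[C:2]=[C:9](Cl)[C:6](=[O:1])c1cc(F)cc(F)c1`, an open chain that runs from the aryl-bearing C6 through C9 to C2 and ends at O7.

Two bonds break, O1-C5 and C5-C2, and these are the two bonds that tie C5 to the ring. No new bond joins atoms that were apart in the reactant. O1-C6 rises to a double bond, and C2-C9 rises to a double bond. C9-C6 drops to a single bond. C5-O8 rises to a triple bond.

The comparison is of electronic energies in the gas phase; one set of geometries, optimised at B3LYP-D3(BJ)/def2-SVP, serves both levels; each reaction energy is taken between the separate, relaxed molecules of the two sides. From B3LYP-D3(BJ)/def2-SVP to ωB97M-V/def2-TZVP this step's reaction energy goes from 28.3 kcal/mol to 19.7 kcal/mol: the reaction energy shifts by -8.6 kcal/mol. In this class, with 350 steps counted, the shift has its median at -8.0 kcal/mol; -8.7 kcal/mol to -6.3 kcal/mol holds eight of ten; among those counted, this step lies inside that span. On a further step of the class, its reaction energy at B3LYP-D3(BJ)/def2-SVP less 8.0 kcal/mol stands for the one at ωB97M-V/def2-TZVP, allowing 1.7 kcal/mol, that span's farthest reach from its median; it is the shift's spread that the margin measures: how near either level comes to the true value is another matter. For this step the rule yields 28.3 kcal/mol less 8.0 kcal/mol, that is 20.3 kcal/mol; the value computed at ωB97M-V/def2-TZVP is 19.7 kcal/mol, a gap of 0.6 kcal/mol, inside the margin.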